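Student: How would I work out, from the structures alone, how high the barrier for this loss of methane is and where its transition state lies?

Let us set the problem properly. The reaction is `[H]/N=[C:1](/[NH:2][CH:8](C)N)[CH3:9]>>[H]/N=[C-:1]/[NH+:2]=[C:8](/C)N.[CH4:9]`. Asked for are the barrier and the position of the transition state between the two sides. For the convention, barriers are counted from the reactant as the data set optimised it on its own; unless something else is named they are given in electronic energy, in the gas phase, at B3LYP-D3/TZVP. The RGD1 data set gives the energies, at B3LYP-D3/TZVP; ours, on the set's geometries, are the bond orders and charges, at B3LYP-D3(BJ)/def2-SVP; the set assigned the saddle point to this reaction with a trained classifier, and it reports no path followed from it at a DFT level.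

Now the solution, beginning with the drawing. The reactant `[H]/N=[C:1](\[CH3:9])[NH:2][CH:8](C)N` has a methyl group, C9, on the amidine carbon C1. C1 is bonded to N2, and N2 to C8, which bears H8, an amino group and a methyl group of its own. On the product side stand methane and `[H]/N=[C-:1]/[NH+:2]=[C:8](/C)N`, in which C1 is drawn with a negative and N2 with a positive formal charge. Comparing the drawings, C9-C1 breaks, C8-H8 breaks and C9-H8 forms. The drawn C8-N2 bond rises to a double bond. The atoms involved, H8, C8, N2, C1 and C9, make a ring of five.

What would one expect from this? The forecaster reasoned that a five-membered ring is cramped for a hydrogen transfer joined to carbon-carbon cleavage, and that the bent hydrogen transfer should push the barrier up. It thought that the nitrogen atoms around C8 should ease the loss of H8 and steady the emerging iminium. The forecaster judged that a carbanionic C1 would be poorly stabilised, so that the product should be high in energy. It reasoned that the methyl carbon has no drive to take up a hydrogen, so the bond from H8 to C9 was expected to be only partly formed and long. The bond from C8 to H8 was expected to be clearly stretched but not gone.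

How high is the climb? The calculation gives a 99.0 kcal/mol barrier in electronic energy at B3LYP-D3/TZVP in the gas phase (above the reactant as the data set optimised it on its own). On the barrier: the blind forecast of 68.0 kcal/mol for the barrier in electronic energy at B3LYP-D3/TZVP in the gas phase (above the reactant as the data set optimised it on its own) was 31.0 kcal/mol too low. For the energy difference between the two sides the calculation gives a 47.2 kcal/mol reaction energy in electronic energy at B3LYP-D3/TZVP in the gas phase (between the molecules of the two sides, each as the data set optimised it on its own). The way back has a reverse barrier of 51.8 kcal/mol in electronic energy at B3LYP-D3/TZVP in the gas phase (above the separate products, each as the data set optimised it on its own).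

What does the saddle point look like? Its geometry shows 1.32 Å for C9-H8 and 2.46 Å for C9-C1 and 1.43 Å for C8-H8 at the transition state. On the forming bond: the forecast of 1.50 Å for C9-H8 was 0.18 Å too long. On the breaking bond to hydrogen: the forecast of 1.38 Å for C8-H8 was 0.05 Å too short, which counts as a hit.

How far has each bond changed there? A word on definitions: the bond orders are of Wiberg's kind, in the IAO basis and the charges are IAO charges, at B3LYP-D3(BJ)/def2-SVP on the data set's geometries. On the three bonds in turn: C9-H8 stands at 58% of its change in bond order at the transition state, C9-C1 stands at 73% of its change in bond order, and C8-H8 stands at 59% of its change in bond order. The calculation also finds that on average the three forming and breaking bonds stand at 63% of their change in bond order. For the fourth bond the calculation gives a bond order of 1.08 for C8-N2. As for the methyl carbon, the calculation gives a charge of -0.55 e on C9, next to a charge of 0.13 e on C1.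

Where, then, does the transition state lie between the two sides? By the calculation, the saddle point is late.

The answer: a barrier of 99.0 kcal/mol in electronic energy at B3LYP-D3/TZVP in the gas phase (above the reactant as the data set optimised it on its own); a late transition state.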